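A: The forecaster saw the structures and the bonds that change. It saw no number of the calculation.

B: Then let us look at the same drawing.

A: The reaction as drawn is `[CH:8](c1c(c(C(C)=O)c2c(CCC(C)(O2)C)c1OC)OC)=[O:1].C1[C@H]([N:10](CC1)[C:6]1=[CH:4]COCC1)C([OH:2])=O>>COc1c2c(OC(C)(C)CC2)c(c(c1[C@H:8]([OH:1])[C@H:4]1COCC/[C:6]1=[N+:10]1\CCC[C@H]1C(=O)[O-:2])OC)C(C)=O`.

B: Read it for me.

A: The step is an addition of a proline enamine to an aldehyde. The substrate carries the aldehyde carbon C8 on an aromatic ring, between two methoxy groups. In the pyranone proline enamine, N10 sits on C6, C6 is double-bonded to C4, and the acid group holds H2 on O2.

B: And the product side?

A: C8-C4 forms, O1-H2 forms, and H2-O2 breaks. The product is drawn with a double bond N10-C6, a single bond C6-C4, a hydroxyl group on C8, a positive charge on N10 and a negative charge on O2.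

B: What did the forecaster make of the new carbon-carbon bond?

A: It reasoned that the aldehyde would be a poor electrophile. The forecaster thought the two methoxy groups would donate into the ring. It expected the enamine to be moderately nucleophilic, with the ring oxygen slightly reducing the electron density at C4. The forecaster concluded that these features would give a fairly late transition state, with C8-C4 short of a full bond.

B: And the proton?

A: The forecaster argued that charge separation in the gas phase would be costly. It thought the carbon-carbon bond and the proton shift should be tightly coupled. H2 should sit past the midpoint, nearer O1. The forecaster reasoned that the developing alkoxide oxygen would be far more basic than the carboxylate.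

B: What about the height of the barrier?

A: The forecaster reasoned that attractions between the two molecules would offset part of the intrinsic climb. It expected the charge separation and the deactivated aldehyde to keep the net value positive.

B: Now the calculation. What kind is it?

A: The source of both geometries and energies is the neural network potential OrbMol v2. Gas-phase electronic energy is meant, measured from the separated molecules.

B: How high is the step?

A: In the calculation the step has a 3.9 kcal/mol barrier. The blind guess of 7.0 kcal/mol for the barrier lay 3.1 kcal/mol too high. The path started from one starting conformer.

B: And the two sides of the reaction?

A: The step carries a -10.1 kcal/mol reaction energy, between the separate, relaxed molecules of the two sides.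

B: Now the bonds.

A: On these, GFN2-xTB yielded the bond orders, of Wiberg's kind. The saddle point has C8-C4 of length 2.14 Å at the transition state, and the product has C8-C4 measuring 1.60 Å at the product end. The blind forecast of 1.95 Å for C8-C4 in the transition state was 0.19 Å too short.

B: What does the electronic picture around C4 look like there?

A: The computed saddle point carries a C8-C4 bond order of 0.37, a C6-C4 bond order of 1.35 and an N10-C6 bond order of 1.38. At the carbonyl group it has a C8-O1 bond order of 1.33.

B: And around H2?

A: The same structure has an H2-O2 bond order of 0.32 and an O1-H2 bond order of 0.51. The acid in the reactant shows H2-O2 measuring 0.98 Å at the start of the path, and the saddle point shows H2-O2 measuring 1.28 Å in the transition state. On the side of O1, the transition state has O1-H2 at 1.13 Å at the saddle point, and the product has O1-H2 measuring 0.99 Å at the product end of the path. The blind guess of 1.20 Å for O1-H2 at the saddle was 0.07 Å too long. The potential was trained to match ωB97M-V/def2-TZVPD. A shift fitted to DFT on similar steps lowered the energy of the saddle point by three tenths of a kcal/mol. Electronic energies contain no zero-point energy, and a hydrogen moves in this step.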